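What has to happen in `CC(C)Oc1cccc[c:7]1[O:9][C:6](C)=[S:2]>>CC(C)Oc1cccc[c:7]1[S:2][C:6](C)=[O:9]`, and how high is the barrier?

Begin with the bonds, by their labels: C7-S2 forms and C7-O9 breaks. In the reactant O9 bridges the ring carbon C7 and C6, while S2 is bonded to C6 alone. In the product S2 does the bridging, and O9 is bonded to C6 alone. Across the arrow, O9-C6 rises to a double bond and C6-S2 drops to a single bond. As drawn, from left to right, this step is a 1,3 shift of an aryl group from oxygen to sulfur in O-aryl thiono compounds.

Now look at what sits nearby. C6 carries a methyl group. The ring carbon next to C7 carries an isopropoxy group, drawn the same on both sides of the arrow.

That leaves some open questions. How long are the two reacting bonds at the saddle point? Does one of them run ahead of the other, or do they keep pace? What happens to the charge on the two heteroatoms? How high is the climb, and where does the step end?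

Before we take these in turn, one note on the measures used: the bond orders are of Wiberg's kind, in the IAO basis and the charges are IAO charges, at B3LYP-D3(BJ)/def2-SVP.

Start with the geometry. The optimised saddle point has C7-S2 at 2.29 Å and C7-O9 at 1.88 Å at the transition state. Set those distances against C7-O9 measuring 1.39 Å at the reactant end of the path and C7-S2 measuring 1.78 Å at the product end of the path.

How far has each bond come? C7-S2 has covered 52% of the way to its product bond order at the transition state, and C7-O9 has covered 55% of the way to its product bond order. Comparing the two directly, at the transition state, C7-O9 and C7-S2 are about equally far along, with a synchronicity of 0.97 at the transition state.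

What about the two bonds around C6? The same structure has a bond order of 1.49 for O9-C6 at the transition state and a bond order of 1.37 for C6-S2.

Where between reactant and product does this point lie? The transition state is central, and the path runs in one stage.

Next, the charges, taking one heteroatom at a time. S2 holds -0.16 e on S2 at the reactant end of the path, and then -0.04 e on S2 at the transition state. O9 holds -0.27 e on O9 at the reactant end of the path, and then -0.35 e on O9 at the transition state.

Now for the energy, starting with the convention: unless something else is named, barriers are counted from the minimum at the reactant end of the path and given in electronic energy, in the gas phase, at ωB97M-V/def2-TZVP//B3LYP-D3(BJ)/def2-SVP. The calculation gives a 45.6 kcal/mol barrier at ωB97M-V/def2-TZVP//B3LYP-D3(BJ)/def2-SVP in the gas phase, in electronic energy, above the minimum at the reactant end of the path.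

And where does the step end? The path closes with a reaction energy of -12.7 kcal/mol at ωB97M-V/def2-TZVP//B3LYP-D3(BJ)/def2-SVP in the gas phase, in electronic energy, between the minima at the two ends of the path.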